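Question: how does the computed barrier of the cycloaddition of `[CH2:9]=[CH:8]/[CH:3]=[CH:4]/F` to `O=C1CC[CH:2]=[C:7]1Br` depend on the level at which the energy is evaluated?

At the saddle point the reacting atoms C9, C8, C3, C4, C7 and C2 form a ring of six atoms, and the arrangement is exo. The labelled reaction is `F/[CH:4]=[CH:3]/[CH:8]=[CH2:9].O=C1CC[CH:2]=[C:7]1Br>>O=C1CC[C@H:2]2[CH2:9][CH:8]=[CH:3][C@H:4](F)[C@@:7]12Br`. The diene `F/[CH:4]=[CH:3]/[CH:8]=[CH2:9]` carries fluorine on C4 and ends in the methylene carbon C9. The second molecule, `O=C1CC[CH:2]=[C:7]1Br`, is a five-membered cyclic ketone whose ring double bond joins C2 and C7, and C7 bears the bromine and stands next to the carbonyl carbon. Two bonds form: C9-C2 is a new bond, and C4-C7 is a new bond. Within the diene, C9-C8 drops to a single bond and C3-C4 drops to a single bond, while C8-C3 rises to a double bond. In the ketone, C2-C7 drops to a single bond. The product `O=C1CC[C@H:2]2[CH2:9][CH:8]=[CH:3][C@H:4](F)[C@@:7]12Br` thus holds a new six-membered carbon ring joined to the old five-membered one along C2-C7, with fluorine and bromine on neighbouring carbons.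

The saddle point and the minima on both sides were optimised at B3LYP-D3(BJ)/def2-SVP in the gas phase, and each further level is a single point on those geometries. As for the convention, barriers are counted from the separated molecules; unless something else is named they are given in electronic energy, in the gas phase, at B3LYP-D3(BJ)/def2-SVP. The geometry's own level yields a barrier of 15.0 kcal/mol in electronic energy above the separated molecules at B3LYP-D3(BJ)/def2-SVP in the gas phase.

What is open now is this. What does the other basis set do to this number when the remainder of the level's name is kept? What does each of the other methods do to it? How high is the barrier at each level in the end?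

The shifts come in the order of the names. With the second basis set, in electronic energy in the gas phase, the change from B3LYP-D3(BJ)/def2-SVP to B3LYP-D3(BJ)/def2-TZVP//B3LYP-D3(BJ)/def2-SVP raises the barrier, counted from the separated molecules, by 4.3 kcal/mol. Next in the series, in electronic energy in the gas phase, the change from B3LYP-D3(BJ)/def2-SVP to PBE0-D3(BJ)/def2-TZVP//B3LYP-D3(BJ)/def2-SVP raises the barrier, counted from the separated molecules, by 1.6 kcal/mol. For the third method, taken with the basis set of the geometry, in electronic energy in the gas phase, the change from B3LYP-D3(BJ)/def2-SVP to ωB97X-D/def2-SVP//B3LYP-D3(BJ)/def2-SVP raises the barrier, counted from the separated molecules, by 4.2 kcal/mol. With both parts of the name exchanged, in electronic energy in the gas phase, the change from B3LYP-D3(BJ)/def2-SVP to ωB97X-D/def2-TZVP//B3LYP-D3(BJ)/def2-SVP raises the barrier, counted from the separated molecules, by 8.2 kcal/mol.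

Now the barriers themselves, in that same order: the barrier in electronic energy above the separated molecules in the gas phase, always with the saddle point and the minima on both sides as optimised at B3LYP-D3(BJ)/def2-SVP, comes to 15.0 kcal/mol at B3LYP-D3(BJ)/def2-SVP, 19.3 kcal/mol at B3LYP-D3(BJ)/def2-TZVP, 16.6 kcal/mol at PBE0-D3(BJ)/def2-TZVP, 19.2 kcal/mol at ωB97X-D/def2-SVP and 23.2 kcal/mol at ωB97X-D/def2-TZVP.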